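`C1CC([CH2:7]/[CH:1]=[CH:2]\[CH:10]=[CH:4]/[CH:8]=[CH2:11])C1>>C1CC(/[CH:7]=[CH:1]/[CH:2]=[CH:10]\[CH:4]=[CH:8]/[CH3:11])C1`

`CC(C)O[CH2:7]/[CH:1]=[CH:2]\[CH:10]=[CH:4]/[CH:8]=[CH2:11]>>CC(C)O/[CH:7]=[CH:1]/[CH:2]=[CH:10]\[CH:4]=[CH:8]/[CH3:11]`

Read from left to right, both reactions drawn here are of one class: each is a [1,7]-sigmatropic hydrogen shift.

Swap one group and you go from one substrate to the other: the cyclobutyl member has a cyclobutyl ring on C7, bonded through a ring carbon, and the isopropoxy member has an isopropoxy group on C7, bonded through its oxygen. The rest of the two drawings is identical. Each molecule is an open-chain triene of seven carbons, running C7, C1, C2, C10, C4, C8, C11. C7 is the saturated end of the chain, and it holds H7 as well as the changed group. C11 is the methylene end. The double bonds lie at C1-C2, C10-C4 and C8-C11.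

In both reactions H7-C7 breaks and H7-C11 forms. C7-C1, C2-C10 and C4-C8 each rise to a double bond. C1-C2, C10-C4 and C8-C11 each drop to a single bond. The changed group therefore sits directly on a reacting atom, the carbon that gives up H7, and none of its own bonds is made or broken. Each product is again a triene, with C7 now a double-bond carbon carrying the group at one end of the chain and C11 a methyl group at the other.

The two barriers have one kind of zero: the reactant at its lowest located minimum; the barriers are told in electronic energy, in the gas phase; no structure is optimised anew for either level: the geometries are those of B3LYP-D3(BJ)/def2-SVP; no lower barrier is named where the two lie within 1.0 kcal/mol.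

The cyclobutyl member comes to a barrier of 20.7 kcal/mol at B3LYP-D3(BJ)/def2-SVP, the isopropoxy member to one of 19.0 kcal/mol; between the two lies a gap of 1.7 kcal/mol, the isopropoxy member being the lower.

At ωB97M-V/def2-TZVP the barrier is 26.9 kcal/mol for the cyclobutyl member and 26.1 kcal/mol for the isopropoxy member: 0.8 kcal/mol apart, and so too close to call.

The change from B3LYP-D3(BJ)/def2-SVP to ωB97M-V/def2-TZVP moves the cyclobutyl member's barrier by +6.2 kcal/mol and the isopropoxy member's by +7.1 kcal/mol; the isopropoxy member's barrier less the cyclobutyl member's makes a gap of -1.7 kcal/mol before the change and of -0.8 kcal/mol after, a move of 0.9 kcal/mol.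

Taking the counted pairs of the class together, 164 pairs of 66 reactions, the same change of level moves a barrier by 6.2 kcal/mol in the median and a pair's gap by 0.5 kcal/mol, sizes without sign; eight of ten gaps move by 0.8 kcal/mol or less; among the 102 pairs with a called gap at B3LYP-D3(BJ)/def2-SVP the order is the same at ωB97M-V/def2-TZVP for 79, the other way round for none and too close to call for 23; the count holds this pair too.

Should a further pair of this class come up, the gap at B3LYP-D3(BJ)/def2-SVP carries over to ωB97M-V/def2-TZVP as it is, within 0.8 kcal/mol in eight cases of ten; a barrier by itself moves by 6.2 kcal/mol in the median, at least twice as far as a gap (0.5 kcal/mol); how true either level is lies outside these numbers.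

This pair's own move of the gap, 0.9 kcal/mol, lies beyond the 0.8 kcal/mol of eight in ten; the order of the two is called at B3LYP-D3(BJ)/def2-SVP and too close to call at ωB97M-V/def2-TZVP.

How often such an estimate holds was counted on some computed cases of the class; for further cases it may hold less often.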